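Take the bonds that have to be made and broken in `CCC/[C:4](C)=[S+:5]/[O-:3].COC(=O)[CH:8]=[CH2:1]>>CCC[C@@:4]1(C)[S:5][O:3][CH2:1][C@@H:8]1C(=O)OC`. Two bonds form, C4-C8 and O3-C1. Nothing is cut outright: C4-S5 drops to a single bond, and C8-C1 drops to a single bond. S5-O3 is drawn single on both sides, so the drawing alone tells you nothing about it. The step drawn here, read from left to right, is a 1,3-dipolar cycloaddition of a sulfine (a thiocarbonyl oxide) to an alkene. Look at what each partner brings. C4 carries a propyl and a methyl group, S5 has a formal plus charge and O3 a formal minus charge, and the ester group stands on C8, while C1 is the methylene end. In the product, C4, S5, O3, C1 and C8 make up a ring of five atoms, and the formal charges are gone. The transition state in the calculation is exo, with the ester carbonyl group s-trans to the C8-C1 double bond and the reacting atoms in a ring of five.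

So what is open? How high is the barrier of this step? In which kind of energy do you quote it, and from which starting point do you count it? And where does the step lead?

Let us fix the terms: unless something else is named, an energy here is an electronic energy at ωB97M-V/def2-TZVP on geometries from B3LYP-D3(BJ)/def2-SVP in the gas phase, and a barrier is counted from the separated molecules. The saddle point of this step has a barrier in electronic energy above the separated molecules at ωB97M-V/def2-TZVP//B3LYP-D3(BJ)/def2-SVP in the gas phase that comes to 20.2 kcal/mol. Is that the barrier? It is one of several correct numbers for the same saddle point, so let us go through them, one kind of energy at a time.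

Put in the zero-point energy and the step has a barrier in electronic energy with zero-point energy above the separated molecules at ωB97M-V/def2-TZVP//B3LYP-D3(BJ)/def2-SVP in the gas phase that comes to 21.9 kcal/mol. Go on to enthalpy and you read a barrier in enthalpy above the separated molecules at ωB97M-V/def2-TZVP//B3LYP-D3(BJ)/def2-SVP in the gas phase that comes to 21.1 kcal/mol.

The free energy of activation is the free-energy difference between the transition state and the starting point, the quantity that enters the rate constant of the step. For this saddle point the calculation has a barrier in free energy (harmonic, 1 atm) above the separated molecules at ωB97M-V/def2-TZVP//B3LYP-D3(BJ)/def2-SVP in the gas phase that comes to 36.1 kcal/mol. Change the treatment of the low modes and you arrive at a barrier in free energy (low modes after Grimme, 1 atm) above the separated molecules at ωB97M-V/def2-TZVP//B3LYP-D3(BJ)/def2-SVP in the gas phase that comes to 36.4 kcal/mol. Change the standard state as well and the step has a barrier in free energy (low modes after Grimme, 1 M) above the separated molecules at ωB97M-V/def2-TZVP//B3LYP-D3(BJ)/def2-SVP in the gas phase that comes to 34.5 kcal/mol.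

Now for the starting point. Take the complex that the two partners form as the zero and the saddle point has a barrier in electronic energy above the complex of the two partners at ωB97M-V/def2-TZVP//B3LYP-D3(BJ)/def2-SVP in the gas phase that comes to 25.4 kcal/mol. With the same zero, the last kind of free energy comes out as a barrier in free energy (low modes after Grimme, 1 M) above the complex of the two partners at ωB97M-V/def2-TZVP//B3LYP-D3(BJ)/def2-SVP in the gas phase that comes to 28.6 kcal/mol. How far apart do the two zeros lie? Counted from the complex of the two partners the barrier in electronic energy at B3LYP-D3(BJ)/def2-SVP in the gas phase is 8.6 kcal/mol higher than counted from the separated molecules. Keep basis-set superposition in mind: with a double-zeta basis, partners that sit close use each other's basis functions, so the complex and the saddle point both come out a few kcal/mol too low relative to the separated molecules.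

Where does the step lead? The path shows a reaction energy of -26.7 kcal/mol in electronic energy between the minima at the two ends of the path at B3LYP-D3(BJ)/def2-SVP in the gas phase. It also shows a reaction energy of -22.5 kcal/mol in electronic energy between the minima at the two ends of the path at ωB97M-V/def2-TZVP//B3LYP-D3(BJ)/def2-SVP in the gas phase.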